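`N[c:6]1[cH:3]o[c:2](=O)[nH:8]1`

Two bonds carry this rearrangement: C3-C2 forms and C2-N8 breaks. The starting molecule is `N[c:6]1[cH:3]o[c:2](=O)[nH:8]1`, a five-membered ring in which the carbonyl carbon C2 is held between the ring oxygen and the nitrogen N8, while C3 is bonded to that same oxygen and to C6. C6 carries the amino group and is bonded to N8.

What does the product look like? It is `N[C+:6]([C@H:3]1O[C:2]1=O)[NH-:8]`. C2 has left N8 and is now attached to C3, so C3, the oxygen and C2 make a three-membered ring that keeps the carbonyl group. C6 hangs outside that ring, drawn with a positive formal charge, and N8 stays on C6, drawn with a negative one.

Which atoms take part in the exchange? C2 passes from N8 to C3, and these two atoms are linked through C6. The reacting atoms C2, C3, C6 and N8 thus form a ring of four atoms in the transition state.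

Three things are open. Does C2 let go of N8 and then find C3, or do the two events run side by side? Where on the path does the energy reach its top? How high is that top?

To follow a bond along the path a scale is needed: bond orders are Wiberg bond orders in the IAO basis. For the energies a convention is needed as well: barriers are counted from the minimum at the reactant end of the path; unless something else is named they are given in electronic energy, in the gas phase, at B3LYP-D3(BJ)/def2-SVP.

The sequence comes up for an answer now, and the calculation finds that along the path C2-N8 and C3-C2 change together.

Where is the top, and how do the two distances around C2 stand there? The thing to look at is C2 between its old partner and its new one, and the calculation gives that at 63% of the stretch of the path in which the bonds change the electronic energy at B3LYP-D3(BJ)/def2-SVP in the gas phase is 69.8 kcal/mol above the minimum at the reactant end of the path, with C3-C2 at 1.70 Å (bond order 0.52), C2-N8 at 1.81 Å (0.50).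

How high is the climb, then? For this step the calculation gives a 69.8 kcal/mol barrier in electronic energy above the minimum at the reactant end of the path at B3LYP-D3(BJ)/def2-SVP in the gas phase. An energy taken on the same geometries with a second method gives a 68.5 kcal/mol barrier in electronic energy above the minimum at the reactant end of the path at ωB97M-V/def2-TZVP//B3LYP-D3(BJ)/def2-SVP in the gas phase.

What remains is the product end of the path. There the points of interest are the three-membered ring around C3 and C2, the distance that N8 has taken from C2, and the energy that the molecule still holds above its starting minimum. Close to the end of the stretch, the calculation gives that at 98% of the stretch of the path in which the bonds change the electronic energy at B3LYP-D3(BJ)/def2-SVP in the gas phase is 50.6 kcal/mol above the minimum at the reactant end of the path, with C3-C2 at 1.49 Å (bond order 0.87), C2-N8 at 2.22 Å (0.10).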